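Here is the step on our board: `CO[C:6](=O)[C@:8]1(C)[CH:3]=[CH:7][C:4](c2ccoc2)=[CH:9]1>>CO[C:6](=O)[C@H:3]1[C:8](C)=[CH:9][C:4](c2ccoc2)=[CH:7]1`. The forecaster thought first of the ester carbon C6 as the group that would travel around the ring. The step drawn here, read from left to right, is a [1,5]-sigmatropic shift of an acyl group around a cyclopentadiene ring.

Let us read the drawing slowly before anyone reaches for a number. The ring has five atoms, all of them carbon. On the left, C8 has four carbon neighbours: the methyl group, the ester carbon C6, and the ring carbons C3 and C9. C3 is a direct neighbour of C8, and it carries a hydrogen on both sides of the arrow. On the right, C6 is bonded to C3, and the methyl group stays on C8. So C6-C8 breaks and C6-C3 forms. The double bonds of the ring also change places. On the left they are C3-C7 and C4-C9; on the right they are C8-C9 and C7-C4. The furyl group stays on C4 throughout.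

Now we follow the forecaster's reasoning from these structures. The forecaster reasoned that a carbon bearing a carbonyl group should migrate more easily than a plain alkyl group. It argued that the carbonyl pi system could accept electron density from the ring in the transition state. The migrating carbon then would not need a strong bond to both ring carbons at once. The forecaster judged that the methyl group on an alkene carbon of the product would bring a slight stabilisation. It assumed that the furyl group would stay conjugated on both sides and matter little. The step should therefore be close to thermoneutral. The forecaster noted that the two termini were similar ring carbons. From all this one would expect a central transition state, with C6-C3 and C6-C8 both long and equally long. The forecaster reasoned that a carbonyl shift of this kind should need well above what a hydrogen shift needs.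

Now we open the calculation and begin at the saddle point. Its optimised structure has a single imaginary frequency of 623i cm-1. The bond that has to go starts as C6-C8 at 1.53 Å at the reactant end of the path, and the climb brings us to C6-C8 at 1.91 Å at the transition state. The forecast of 2.15 Å for C6-C8 is 0.24 Å longer than the calculated value. The bond being made has a target of C6-C3 at 1.52 Å at the product end of the path, and on the way there we meet C6-C3 at 1.90 Å at the transition state. The forecast of 2.15 Å for C6-C3 is 0.25 Å longer than the calculated value. Side by side, C6-C3 at the transition state, 1.90 Å, and C6-C8, 1.91 Å, are about the same. We can also ask how the motion of the saddle point is shared out. Of the stretching of the two forming and breaking bonds in the imaginary mode, C6-C3 makes up 52%, and of the stretching of the two forming and breaking bonds in the imaginary mode, C6-C8 makes up 48%.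

Now the bonding. The charges are IAO charges and the bond orders are of Wiberg's kind, in the IAO basis, at B3LYP-D3(BJ)/def2-SVP. The two bonds to the travelling carbon carry a bond order of 0.42 for C6-C3 at the transition state and a bond order of 0.42 for C6-C8. Around the ring we read a bond order of 1.33 for C8-C9 and a bond order of 1.36 for C7-C4. Beside them stand a bond order of 1.37 for C3-C7 and a bond order of 1.39 for C4-C9. How far along is the step at the top? C6-C3 stands at 44% of its change in bond order, and C6-C8 stands at 55% of its change in bond order. On average the two forming and breaking bonds stand at 50% of their change in bond order. The blind forecast that the transition state would be central holds: this is a central transition state.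

That leaves the energy, and we fix the convention for it here: the level is PBE0-D3(BJ)/def2-TZVP//B3LYP-D3(BJ)/def2-SVP in the gas phase and the energies are given in enthalpy, unless something else is named; a barrier is counted from the minimum at the reactant end of the path. The path has a single stage. The calculation has a -2.4 kcal/mol reaction energy in enthalpy between the minima at the two ends of the path at PBE0-D3(BJ)/def2-TZVP//B3LYP-D3(BJ)/def2-SVP in the gas phase. For the climb itself we get a barrier in enthalpy above the minimum at the reactant end of the path at PBE0-D3(BJ)/def2-TZVP//B3LYP-D3(BJ)/def2-SVP in the gas phase that comes to 26.7 kcal/mol. The blind forecast of 30.0 kcal/mol for the barrier in enthalpy above the minimum at the reactant end of the path at PBE0-D3(BJ)/def2-TZVP//B3LYP-D3(BJ)/def2-SVP in the gas phase lies 3.3 kcal/mol over the calculated value.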